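`[H]/N=[C:9]([C:2](=C)O)/[C:3](N)=[N:6]/C`

Student: In this rearrangement a carbon substituent seems to hop from a carbon onto a nitrogen; how does that run, bond by bond?

Tutor: Begin with the bonds that have to be made and broken. C2-N6 forms. C9-C2 breaks. Those are the only two bonds that are made or lost outright, and you can read both off the drawings. The reactant is `[H]/N=[C:9]([C:2](=C)O)/[C:3](N)=[N:6]/C` and the product is `C=[C:2](O)[N:6](C)[C:3](N)=[C:9]=N`.

Now find the atoms. C2 is the carbon that carries the hydroxyl group and the terminal methylene group. In the reactant it hangs on C9, the carbon of the imine whose nitrogen bears a hydrogen. C9 is also bonded to C3, which carries the amino group and is doubly bonded to N6, the nitrogen with the methyl group. In the product C2 is attached to N6, and C9 keeps only C3 and its own nitrogen as neighbours. Two bonds of the chain respond as well. C3-C9 rises to a double bond. C3-N6 drops to a single bond.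

Trace the reacting atoms round: C2, C9, C3, N6, and back to C2 through the new bond. At the transition state the reacting atoms form a ring of four atoms.

That leaves the open questions. How high is the top of the path? Where along the path does it lie? And do the making and the breaking go together, or one after the other?

Two conventions come in here, and they apply to everything below. For the energies, unless something else is named, an energy here is an electronic energy at B3LYP-D3(BJ)/def2-SVP in the gas phase, and a barrier is counted from the minimum at the reactant end of the path. For the bonds, the bond orders are of Wiberg's kind, in the IAO basis and the charges are IAO charges.

Now walk along the path from the reactant end, and stop in the middle of it. What to look at there is C2, which sits between its old partner and its new one, so read off both distances and both bond orders. The calculation finds that at 50% of the stretch of the path in which the bonds change the electronic energy at B3LYP-D3(BJ)/def2-SVP in the gas phase is 73.0 kcal/mol above the minimum at the reactant end of the path, with C2-N6 at 1.54 Å (bond order 0.79), C9-C2 at 1.88 Å (0.55).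

As for the location of the top, the transition state comes at 51% of the stretch of the path in which the bonds change. The climb itself comes out as a barrier of 73.0 kcal/mol in electronic energy above the minimum at the reactant end of the path at B3LYP-D3(BJ)/def2-SVP in the gas phase. With the second functional on the same geometries the result is a barrier of 73.3 kcal/mol in electronic energy above the minimum at the reactant end of the path at ωB97M-V/def2-TZVP//B3LYP-D3(BJ)/def2-SVP in the gas phase.

Go on toward the product end. Look again at the same two contacts of C2, and ask what is left of the old bond and what the new one has become. In the computed path, at 75% of the stretch of the path in which the bonds change the electronic energy at B3LYP-D3(BJ)/def2-SVP in the gas phase is 60.4 kcal/mol above the minimum at the reactant end of the path, with C2-N6 at 1.45 Å (bond order 0.93), C9-C2 at 2.46 Å (0.04).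

The question of the sequence is still open, and here the bond orders along the whole path speak: along the path C2-N6 changes before C9-C2.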